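How far along its path does the saddle point of this step lie, and where does that place the step among others of its class?

At the reactant end of the path, before any bond has started to change, the molecule is `CC(C)c1ccccc1-c1nnn(C)n1`. The labelled reaction is `CC(C)c1ccccc1-[c:7]1[n:6][n:9][n:1](C)[n:8]1>>CC(C)c1ccccc1[C:7]#[N+:8][N-:1]C.[N:6]#[N:9]`. The step drawn here, read from left to right, is a loss of dinitrogen from a 2,5-disubstituted tetrazole to a nitrile imine.

The reactant holds a five-membered ring of one carbon and four nitrogens. Going round it from the carbon, the atoms run C7, N6, N9, N1, N8, and N8 closes the ring back onto C7. C7 is thus bonded to N6 and N8, and N1 is bonded to N9 and N8. Two ring atoms carry substituents. C7 bears a phenyl ring, and that phenyl ring has an isopropyl group on the carbon next to the one bonded to C7. N1 bears a methyl group. N6, N9 and N8 bear no group. The reactant as drawn has no formal charges.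

Two bonds break: C7-N6 and N1-N9. Cutting both takes the bonded pair N6 and N9 out of the ring, and that pair leaves as `[N:6]#[N:9]`, with N9-N6 drawn as a triple bond. What remains is `CC(C)c1ccccc1[C:7]#[N+:8][N-:1]C`, an open chain that runs from C7 through N8 to N1. C7-N8, a ring bond in the reactant, is drawn there as a triple bond. N8 carries a formal positive charge and N1 a formal negative charge. The substituents stay on the atoms that held them in the reactant: C7 still bears the phenyl ring with its isopropyl group, and N1 still bears the methyl group. One reactant gives two products, and the drawn step joins no two atoms that were apart in the reactant. C7-N8 and N9-N6 are each between atoms already bonded at the start.

How far have C7-N6 and N1-N9 come at the saddle point between these two ends?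

At B3LYP-D3(BJ)/def2-SVP in the gas phase: electronic energies, counted from the minimum at the reactant end of the path; a bond's progress is the share made of its change in Wiberg bond order between the path's two ends. The step has a barrier of 42.1 kcal/mol and a reaction energy of +22.0 kcal/mol. The saddle point has C7-N6 at 1.83 Å (bond order 0.51) and N1-N9 at 2.10 Å (bond order 0.36). 67%: so far, on the mean, the two breaking bonds have come at the saddle point; over 215 steps of the class, computed alike, the median is 68%, and the middle eight tenths run from 67% to 70%: this step lies at the lower edge of that span, within a point of its end. Up to a reaction energy of +18.9 kcal/mol, their median, these steps make up the less uphill half, with saddle points at a median of 68%; the other half at 68%: within a point of each other: in this class the two halves do not part; this step is of the more uphill half. Taken class by class, 116 classes computed alike: the classes' saddle points lie at a median of 27% in the third with the most downhill median reaction energies (-107.7 kcal/mol to -31.9 kcal/mol), 40% in the middle third, 51% in the third at the uphill end (-6.0 kcal/mol to +37.8 kcal/mol); this step's class, at +18.9 kcal/mol, belongs to the last third; for related steps textbooks know this direction, the more downhill the earlier the saddle point, as the Hammond postulate. On a next step of this step's class allow for 2 points to either side of the class's median: eight of ten or more of its steps lie within that.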